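How high is the barrier of this step, and how much does that number change from one level of theory to another?

Let us start from the drawing: `C[S@:6](=[O:8])[C:4]1(C#N)CC[CH2:9]1>>C[S:6][OH:8].N#C[C:4]1=[CH:9]CC1`. C4 is a ring carbon and bears the cyano group as well as S6. S6 carries a methyl group and O8. The ring neighbour of C4 is C9, and H9 is one of the two hydrogens on C9. The ring of the reactant has four carbons, and the ring on the product side has four carbons as well.

Now compare the two sides. H9 has passed from C9 to O8: H9-O8 forms, H9-C9 breaks, and C4-S6 breaks as well. Two molecules stand on the right. In one, S6 keeps its methyl group and its bond to O8, which now bears the former H9, and S6-O8 drops to a single bond. In the other, the ring keeps the cyano group on C4, and C9-C4 rises to a double bond.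

As drawn, from left to right, this step is a sulfoxide syn elimination.

The saddle point of this step and the minima on both sides were optimised at B3LYP-D3(BJ)/def2-SVP. Every other level here is a single point on those optimised structures. That leaves three questions open. What does going to each other level do to the barrier? How high is the barrier at each level? And what is the reaction energy at each level? Energies are given in electronic energy at B3LYP-D3(BJ)/def2-SVP in the gas phase and a barrier is counted from the reactant at its lowest located minimum, unless something else is named.

Take the shifts first, beginning with the two levels that keep the name of the functional and change the basis set. Going from B3LYP-D3(BJ)/def2-SVP to B3LYP-D3(BJ)/6-31G(d)//B3LYP-D3(BJ)/def2-SVP, in electronic energy in the gas phase, raises the barrier, counted from the reactant at its lowest located minimum, by 4.2 kcal/mol. For the second basis set, going from B3LYP-D3(BJ)/def2-SVP to B3LYP-D3(BJ)/def2-TZVP//B3LYP-D3(BJ)/def2-SVP, in electronic energy in the gas phase, raises the barrier, counted from the reactant at its lowest located minimum, by 7.2 kcal/mol.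

Three levels with other functionals remain. Going from B3LYP-D3(BJ)/def2-SVP to M06-2X/def2-TZVP//B3LYP-D3(BJ)/def2-SVP, in electronic energy in the gas phase, raises the barrier, counted from the reactant at its lowest located minimum, by 12.3 kcal/mol. Turning to the next name, going from B3LYP-D3(BJ)/def2-SVP to PBE0-D3(BJ)/def2-TZVP//B3LYP-D3(BJ)/def2-SVP, in electronic energy in the gas phase, raises the barrier, counted from the reactant at its lowest located minimum, by 9.3 kcal/mol. The last of the three completes the shifts: going from B3LYP-D3(BJ)/def2-SVP to ωB97X-D/6-311+G(d,p)//B3LYP-D3(BJ)/def2-SVP, in electronic energy in the gas phase, raises the barrier, counted from the reactant at its lowest located minimum, by 8.5 kcal/mol.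

Now the barriers themselves, in the same order of levels, with the geometry's own level at the head. On the geometries optimised at B3LYP-D3(BJ)/def2-SVP, the saddle point's and those of the minima on both sides, the barrier in electronic energy above the reactant at its lowest located minimum in the gas phase comes to 23.4 kcal/mol at B3LYP-D3(BJ)/def2-SVP, 27.6 kcal/mol at B3LYP-D3(BJ)/6-31G(d), 30.6 kcal/mol at B3LYP-D3(BJ)/def2-TZVP, 35.7 kcal/mol at M06-2X/def2-TZVP, 32.7 kcal/mol at PBE0-D3(BJ)/def2-TZVP and 31.9 kcal/mol at ωB97X-D/6-311+G(d,p).

The last question concerns the two sides of the reaction, the reactant on the left and the pair of products on the right. The geometry's own level gives a reaction energy of 15.3 kcal/mol at B3LYP-D3(BJ)/def2-SVP in the gas phase, in electronic energy, between the separate, relaxed molecules of the two sides. The two levels with the other basis sets give a reaction energy of 19.0 kcal/mol at B3LYP-D3(BJ)/6-31G(d)//B3LYP-D3(BJ)/def2-SVP in the gas phase, in electronic energy, between the separate, relaxed molecules of the two sides and a reaction energy of 21.0 kcal/mol at B3LYP-D3(BJ)/def2-TZVP//B3LYP-D3(BJ)/def2-SVP in the gas phase, in electronic energy, between the separate, relaxed molecules of the two sides. The three levels with other functionals give a reaction energy of 19.8 kcal/mol at M06-2X/def2-TZVP//B3LYP-D3(BJ)/def2-SVP in the gas phase, in electronic energy, between the separate, relaxed molecules of the two sides, a reaction energy of 25.3 kcal/mol at PBE0-D3(BJ)/def2-TZVP//B3LYP-D3(BJ)/def2-SVP in the gas phase, in electronic energy, between the separate, relaxed molecules of the two sides and a reaction energy of 14.3 kcal/mol at ωB97X-D/6-311+G(d,p)//B3LYP-D3(BJ)/def2-SVP in the gas phase, in electronic energy, between the separate, relaxed molecules of the two sides.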